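Which bonds are new and which are gone when the step `COC(=O)[c:7]1[n:5][n:9][cH:10][n:11][n:3]1.C[C:4]#[CH:8]>>COC(=O)[C@@:7]12[N:5]=[N:9][C@@H:10]([N:11]=[N:3]1)[CH:8]=[C:4]2C` is read from left to right?

The methyl ester group sits on C7 of `COC(=O)[c:7]1[n:5][n:9][cH:10][n:11][n:3]1`, and C10, the other ring carbon, bears a hydrogen; in `[CH:8]#[C:4]C`, which is propyne, C4 bears the methyl group and C8 a hydrogen. As drawn, from left to right, this step is a Diels-Alder reaction of an azine with an alkyne. The azine is a tetrazine: a six-membered ring in which C7 and C10 are parted on one side by N5 and N9 and on the other by N3 and N11. The alkyne's triple bond is C4-C8. The product `COC(=O)[C@:7]12[N:5]=[N:9][C@H:10]([CH:8]=[C:4]1C)[N:11]=[N:3]2` is a single bicyclic molecule with C7 and C10 as bridgeheads, and three two-atom bridges run between them: N5-N9, N3-N11 and C4-C8. Two bonds form, C7-C4 and C10-C8, and they link the two reactants. No link between two atoms breaks. C7-N3, C7-N5, N9-C10 and N11-C10 each drop to a single bond. N3-N11 and N5-N9 each rise to a double bond. C4-C8 drops from a triple to a double bond. C7 and C10 each end with four single bonds.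

Both levels are run on one set of geometries, from B3LYP-D3(BJ)/def2-SVP; the energies are electronic, in the gas phase; a reaction energy is the difference between the separate, relaxed molecules of the two sides. From B3LYP/def2-SVP to B3LYP-D3(BJ)/def2-SVP this step's reaction energy goes from -34.2 kcal/mol to -42.6 kcal/mol: a shift of -8.4 kcal/mol. Among the 182 steps counted for this class, shifts run from -11.0 kcal/mol to -6.9 kcal/mol in eight cases of ten, with a median of -8.8 kcal/mol; among those counted, this step lies inside that span. As to a further step of the class, the estimate of the reaction energy at B3LYP-D3(BJ)/def2-SVP is the value at B3LYP/def2-SVP less 8.8 kcal/mol, allowing 2.2 kcal/mol, as far as that span reaches from the median; what the margin covers is the shift's spread among the counted steps, not the error of either level. Worked on this step, -34.2 kcal/mol less 8.8 kcal/mol makes -43.0 kcal/mol; at B3LYP-D3(BJ)/def2-SVP the calculation gives -42.6 kcal/mol; the difference, 0.4 kcal/mol, is inside the margin; taken over unchanged, the value at B3LYP/def2-SVP would lie 8.4 kcal/mol from the one at B3LYP-D3(BJ)/def2-SVP.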